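A forecaster was shown only the drawn structures, the list of changing bonds, the level of theory and the medium; no energy, distance or bond order from the calculation was available to it. The reaction is `C[NH:9][C@@H:3](N)[NH:2][C:1]#N>>[H]/[N:2]=[CH:3]/N.C[NH:9][C:1]#N`. In the reactant `C[NH:9][C@@H:3](N)[NH:2][C:1]#N`, the carbon C3 bears three nitrogen atoms: N9, which carries a methyl group, an amino group, and N2, which carries the cyano carbon C1. In the products, N9 is bonded to C1 in `C[NH:9][C:1]#N`, and N2 is joined to C3 by a double bond in `[H]/[N:2]=[CH:3]/N`. Between the two pictures N9-C1 forms, N2-C1 breaks, C3-N9 breaks, and C3-N2 rises to a double bond. The reacting atoms C3, N9, C1 and N2 form a ring of four atoms at the transition state.

The forecaster reasoned that two features would govern the barrier. It reasoned that the cyano carbon would accept the amine nitrogen only with distortion toward a bent geometry. It thought that a ring of four atoms would force the lone pair of N9 to approach C1 at an unfavourable angle, which should cost more than an open addition. The forecaster argued that the departure of N9 from C3 would be helped by the lone pairs of the amino group and of N2. From this balance it expected a barrier that would be high without being extreme. For the geometry, the forecaster thought that attack on the cyano carbon would run ahead of the cleavage, so the new N9-C1 contact should be short for a forming bond. It expected C3-N9 to be stretched beyond a bonding distance without being gone. The forecaster judged bond making and bond breaking to be about equally advanced, so the transition state should be central.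

At the saddle point the calculation gives 1.51 Å for N9-C1 and 1.60 Å for N2-C1 and 2.02 Å for C3-N9 at the transition state. A word on terms is needed here: by bond order is meant the Wiberg bond order in the IAO basis, by charge the IAO charge, at B3LYP-D3(BJ)/def2-SVP on the data set's geometries. The ring bonds at the saddle point show a bond order of 0.82 for N9-C1 at the transition state, a bond order of 0.71 for N2-C1 and a bond order of 0.41 for C3-N9. The fourth side of the ring has a bond order of 1.16 for C3-N2. On how far each bond has come: N9-C1 stands at 68% of its change in bond order, N2-C1 stands at 42% of its change in bond order, and C3-N9 stands at 59% of its change in bond order. Over the three of them, the three forming and breaking bonds have made 56% of their change in bond order on average.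

The question of height comes next, and a convention is needed for it: barriers are counted from the reactant as the data set optimised it on its own; unless something else is named they are given in electronic energy, in the gas phase, at B3LYP-D3/TZVP. The RGD1 data set reports no path followed from this saddle point at a DFT level; it assigned the saddle point to this reaction with a trained classifier; the energies, at B3LYP-D3/TZVP, are the set's own, and the bond orders and charges are ours, at B3LYP-D3(BJ)/def2-SVP on the set's geometries. The calculation gives a 57.9 kcal/mol barrier in electronic energy at B3LYP-D3/TZVP in the gas phase (above the reactant as the data set optimised it on its own). For the balance between the two sides it gives a reaction energy in electronic energy at B3LYP-D3/TZVP in the gas phase (between the molecules of the two sides, each as the data set optimised it on its own) that comes to 8.9 kcal/mol. The way back has a 49.0 kcal/mol reverse barrier in electronic energy at B3LYP-D3/TZVP in the gas phase (above the separate products, each as the data set optimised it on its own).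

The verdicts can now be taken item by item. On the barrier: the blind forecast of 46.0 kcal/mol for the barrier in electronic energy at B3LYP-D3/TZVP in the gas phase (above the reactant as the data set optimised it on its own) was 11.9 kcal/mol too low. On the forming bond: the blind forecast of 1.80 Å for N9-C1 at the transition state was 0.29 Å too long. On the breaking bond at C3: the forecast of 2.02 Å for C3-N9 was exactly right, which counts as a hit. On the position of the saddle point: the blind forecast that the transition state would be central holds: this is a central transition state.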